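Notes to self on the acyl shift in `C[C:8](=O)[N:6](O)[C:4](N)=[O:9]>>C[C:8](=O)[O:9]/[C:4](N)=[N:6]/O`. What the forecaster could see: the two drawn structures, the bonds that change, the level and the medium. What it could not see: any number from the calculation, neither an energy nor a length.

The structures come before anything else. The reactant `C[C:8](=O)[N:6](O)[C:4](N)=[O:9]` carries an acetyl group, a hydroxyl group and a urea-type carbonyl carbon, all three on N6. In the product `C[C:8](=O)[O:9]/[C:4](N)=[N:6]/O` the acetyl carbon C8 sits on O9. C8-O9 forms and N6-C8 breaks, and both happen in the same step. N6-C4 rises to a double bond. C4-O9 drops to a single bond. The four atoms C8, N6, C4 and O9 make up the ring of the transition state. No proton moves and nothing from outside takes part.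

Now the forecast. The forecaster pictured O9 as an internal nucleophile attacking the acyl carbon C8. It reasoned that a ring of four atoms would squeeze the angles at C8 and C4. It reasoned also that C8 would have to hold two long partial bonds at once, which should make the climb costly. Against that cost, the forecaster thought the amino group on C4 would push electron density onto O9. The forecaster held that the acetyl carbonyl would keep C8 electrophilic. The forecaster argued that the hydroxyl group should make N6 a better leaving group than a plain amide nitrogen, since the departing nitrogen would end up in an oxime-like double bond. Its guess for the barrier was expected to balance the cost of the ring against these three helps. On the geometry, the forecaster judged the exchange to look symmetric, so it expected both partial bonds to be stretched to a similar degree. It guessed that the breaking bond would be slightly the longer of the two, since it thought of nitrogen as the larger partner. From the same symmetry the forecaster concluded that the transition state should lie near the middle of the path.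

Then the calculation, geometry ahead of energy. For reference, the calculation gives N6-C8 at 1.42 Å at the reactant end of the path, and it gives C8-O9 at 1.39 Å at the product end of the path. The saddle point shows lengths of 1.79 Å for C8-O9 and 1.93 Å for N6-C8 at the transition state. A convention for what comes next: bond orders are Wiberg bond orders in the IAO basis and charges are IAO charges, at B3LYP-D3(BJ)/def2-SVP. At the saddle point the calculation gives C8-O9 with a bond order of 0.45 at the transition state and N6-C8 with a bond order of 0.40. The other two ring bonds come out as N6-C4 with a bond order of 1.36 and C4-O9 with a bond order of 1.27. Read as progress, C8-O9 stands at 45% of its change in bond order, and N6-C8 stands at 63% of its change in bond order. Averaged, the two forming and breaking bonds have made 54% of their change in bond order on average. The calculation also gives a synchronicity of 0.83 at the transition state.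

Charges, worth keeping beside the picture of nucleophile and electrophile. The migrating carbon is found as C8 with a charge of 0.43 e at the reactant end of the path and as C8 with a charge of 0.50 e at the transition state. The nitrogen is found as N6 with a charge of -0.07 e at the reactant end of the path and as N6 with a charge of -0.23 e at the transition state. The oxygen is found as O9 with a charge of -0.46 e at the reactant end of the path and as O9 with a charge of -0.46 e at the transition state.

Energies need their convention: the level is M06-2X/def2-TZVP//B3LYP-D3(BJ)/def2-SVP in the gas phase and the energies are given in electronic energy, unless something else is named; a barrier is counted from the minimum at the reactant end of the path. The calculation gives a 34.7 kcal/mol barrier in electronic energy above the minimum at the reactant end of the path at M06-2X/def2-TZVP//B3LYP-D3(BJ)/def2-SVP in the gas phase. Across the whole step it gives a reaction energy of 9.6 kcal/mol in electronic energy between the minima at the two ends of the path at M06-2X/def2-TZVP//B3LYP-D3(BJ)/def2-SVP in the gas phase.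

Verdicts, item by item. On the height of the climb: the blind forecast of 35.0 kcal/mol for the barrier in electronic energy above the minimum at the reactant end of the path at M06-2X/def2-TZVP//B3LYP-D3(BJ)/def2-SVP in the gas phase came out 0.3 kcal/mol too high, which counts as a hit. On the new bond to oxygen: the blind forecast of 1.80 Å for C8-O9 at the transition state came out 0.01 Å too long, which counts as a hit. On the bond to nitrogen: the forecast of 1.85 Å for N6-C8 came out 0.08 Å too short, which counts as a hit. On the place of the saddle point along the path: the blind forecast that the transition state would be central holds: the transition state is central.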